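`[H]/N=[CH:7]\[C:9](N)=[NH+:5]/[CH2-:6]`

The bonds change inside a ring of five atoms at the saddle point: H7, C7, C9, N5 and C6. The starting material is `[H]/N=[CH:7]\[C:9](N)=[NH+:5]/[CH2-:6]`. As drawn, C6 is a methylene end with a formal negative charge, and its neighbour N5 carries the formal positive charge. N5 is joined to C9, which also holds an amino group, and C9 is joined to C7, the imine carbon that bears H7. Walking along the chain from C6 through N5 and C9 to C7 brings H7 round to face the carbon at the other end.

The step is a hydrogen shift along that chain. C7-H7 breaks and C6-H7 forms. In the product `N=[C:7]=[C:9](N)[NH:5][CH3:6]` the formal charges are gone, C6 has become a methyl group on N5, C9-N5 drops to a single bond, and C9-C7 rises to a double bond, so C7 now stands between two double bonds.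

For somebody who wants to use such a step, two things are open. How high is the climb to the saddle point? And how much does the answer move when the same structures are handed to another functional with another basis set?

A word on conventions comes before any number: energies are given in electronic energy at B3LYP-D3(BJ)/def2-SVP in the gas phase, unless something else is named, and a barrier is counted from the minimum at the reactant end of the path.

The structures of the saddle point and of the minima on either side were optimised there, and the calculation gives a barrier of 28.4 kcal/mol in electronic energy above the minimum at the reactant end of the path at B3LYP-D3(BJ)/def2-SVP in the gas phase. The step ends with a reaction energy of -4.1 kcal/mol in electronic energy between the minima at the two ends of the path at B3LYP-D3(BJ)/def2-SVP in the gas phase.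

Next in line is the Minnesota functional, for which the calculation gives a barrier of 29.4 kcal/mol in electronic energy above the minimum at the reactant end of the path at M06-2X/def2-TZVP//B3LYP-D3(BJ)/def2-SVP in the gas phase. Set against the starting value, going from B3LYP-D3(BJ)/def2-SVP to M06-2X/def2-TZVP//B3LYP-D3(BJ)/def2-SVP, in electronic energy in the gas phase, moves the barrier, counted from the minimum at the reactant end of the path, by 1.0 kcal/mol, which counts as about the same. For the step as a whole the calculation gives a reaction energy of -9.8 kcal/mol in electronic energy between the minima at the two ends of the path at M06-2X/def2-TZVP//B3LYP-D3(BJ)/def2-SVP in the gas phase.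

Then comes the range-separated functional, where the calculation gives a barrier of 26.9 kcal/mol in electronic energy above the minimum at the reactant end of the path at ωB97M-V/def2-TZVP//B3LYP-D3(BJ)/def2-SVP in the gas phase. For the step from end to end it gives a reaction energy of -11.3 kcal/mol in electronic energy between the minima at the two ends of the path at ωB97M-V/def2-TZVP//B3LYP-D3(BJ)/def2-SVP in the gas phase. As for the climb, going from B3LYP-D3(BJ)/def2-SVP to ωB97M-V/def2-TZVP//B3LYP-D3(BJ)/def2-SVP, in electronic energy in the gas phase, lowers the barrier, counted from the minimum at the reactant end of the path, by 1.5 kcal/mol.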